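In `CN(C)c1ccc([C:1]#[C:4][CH2:8][O:5][S:7]C)cc1>>CN(C)c1ccc([C:1]([S@:7](C)=[O:5])=[C:4]=[CH2:8])cc1`, one bond has to be made, C1-S7, and one has to be broken, C8-O5. As drawn, from left to right, this step is a [2,3]-sigmatropic rearrangement of a propargylic sulfenate to an allenyl sulfoxide.

The reactant `C[S:7][O:5][CH2:8][C:4]#[C:1]c1ccc(N(C)C)cc1` is a single molecule built on a benzene ring of six carbon atoms. One ring carbon bears a dimethylamino group, and the ring carbon para to it bears C1. C1 is one end of the triple bond C1-C4, and C4 is joined to the methylene carbon C8. C8 carries two hydrogens and the oxygen O5. O5 is joined to the sulfur S7, and S7 bears a methyl group as its other substituent. The five reacting atoms thus stand in one unbranched chain, C1, C4, C8, O5, S7, with the aryl ring on one end and the methyl group on the other.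

The two drawings show the ends of the step, and they give no order among its changes. Between them, C1-S7 forms and C8-O5 breaks. C4-C8 rises to a double bond, and O5-S7 rises to a double bond. C1-C4, a triple bond as drawn in the reactant, is a double bond as drawn in the product.

In the product `[CH2:8]=[C:4]=[C:1](c1ccc(N(C)C)cc1)[S@:7](C)=[O:5]`, C1 bears the aryl ring and S7 and is doubly bonded to C4, C4 is doubly bonded to both C1 and C8, and C8 is a terminal methylene group. S7 bears the methyl group, C1 and a double bond to O5, and it is drawn with one defined configuration. At the saddle point, the reacting atoms form a ring of five atoms.

Both barriers count from the reactant at its lowest located minimum, at B3LYP-D3(BJ)/def2-SVP in the gas phase, with geometries and harmonic frequencies of that level; in this class one molecule passes through the saddle point. Vibrations keep half a quantum each even at absolute zero: the zero-point energy; its change on the way to the saddle point goes into the barrier. The barrier goes from 22.4 kcal/mol in electronic energy to 20.6 kcal/mol with zero-point energy: by -1.8 kcal/mol. 66 reactions counted for the class: a median correction of -1.5 kcal/mol, four in five between -1.8 kcal/mol and -1.3 kcal/mol. Taking 1.5 kcal/mol off the electronic barrier of each of these reactions gave the one with zero-point energy to within 0.3 kcal/mol in at least four cases in five: the margin to keep. 22.4 kcal/mol less 1.5 kcal/mol leaves 20.9 kcal/mol; computed: 20.6 kcal/mol; the gap, 0.3 kcal/mol, lies inside the margin.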